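How high is the barrier of this step, and what does its transition state look like?

Let us begin with a forecaster who saw the structures and the bonds that change, and who saw no number of the calculation. The reaction as drawn is `C/[C:7](CC#N)=[S+:4]\[O-:9].c1coc([C:3]#[CH:6])n1>>C[C@:7]1(CC#N)[S:4][O:9][C:3](c2ncco2)=[CH:6]1`. The step drawn here, read from left to right, is a 1,3-dipolar cycloaddition of a sulfine (a thiocarbonyl oxide) to an alkyne. Partner A is `C/[C:7](CC#N)=[S+:4]\[O-:9]`, which bears S4, C7 and O9, and partner B is `[CH:6]#[C:3]c1ncco1`, which bears C3 and C6.

Read the drawing first. In partner A, S4 stands between C7 and O9, with a formal positive charge on S4 and a formal negative charge on O9. C7 carries a methyl group and a cyanomethyl group. In partner B, C6 is the terminal carbon of the triple bond and carries one hydrogen, while C3 carries the oxazole ring. Two bonds form, C7-C6 and O9-C3, and these close a five-membered ring of C7, S4, O9, C3 and C6. In the product, O9 is joined to C3 and S4 is joined to C7. The triple bond C6-C3 ends as a double bond, and the double bond C7-S4 ends as a single bond.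

From that drawing the forecaster reasoned that both new bonds would form in the same step. It thought the two ends of partner A would behave differently. The forecaster judged C7 to be the more electrophilic end. It reasoned that C6 would be the more electron-rich carbon of partner B. So the carbon-carbon bond should be further advanced, and the carbon-oxygen bond should be noticeably longer at the transition state. Both bonds should still be far from their final lengths, and the forecaster concluded that the transition state would be central.

For the height of the barrier, several things should count. The methyl and cyanomethyl groups on C7 should raise it somewhat. The forecaster thought the cyano group would make partner A a weaker donor. The forecaster reasoned that bending the linear carbons of partner B would cost distortion. Partner A was thought to be a reactive dipole, which should pull the other way. The forecaster concluded with one figure in free energy, counted from the complex of the two partners.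

Now the optimised saddle point. The structure has C7-C6 measuring 2.07 Å at the transition state. The forecast of 2.20 Å for C7-C6 came out 0.13 Å too long, which counts as a hit. Next comes C7-C6 measuring 1.51 Å at the product end of the path. On the oxygen side the calculation has O9-C3 measuring 2.47 Å at the transition state. The forecast of 2.38 Å for O9-C3 came out 0.09 Å too short, which counts as a hit. Its counterpart is O9-C3 measuring 1.36 Å at the product end of the path.

Lengths are one measure, and bond orders are another. By bond order is meant the Wiberg bond order in the IAO basis, by charge the IAO charge, at B3LYP-D3(BJ)/def2-SVP. In those terms the saddle point has C7-C6 with a bond order of 0.42 at the transition state and O9-C3 with a bond order of 0.19. The bonds already present in the partners appear as C7-S4 with a bond order of 1.24, C6-C3 with a bond order of 2.41 and S4-O9 with a bond order of 1.20. C7-C6 has made 42% of its change in bond order, and O9-C3 has made 17% of its change in bond order. The two forming bonds have made 30% of their change in bond order on average, with a synchronicity of 0.58 at the transition state. The blind forecast that the transition state would be central does not hold: this is an early transition state.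

As for the frontier orbitals, the gap from the HOMO of partner A to the LUMO of partner B at B3LYP-D3(BJ)/def2-SVP, 5.8 eV, is larger than the gap from the HOMO of partner B to the LUMO of partner A at B3LYP-D3(BJ)/def2-SVP, 4.4 eV. On the side of charge, partner A has taken up 0.04 e of charge at the transition state, and partner B has given up 0.04 e of charge at the transition state.

That brings us to energy. What follows is free energy (harmonic, 1 atm) at ωB97M-V/def2-TZVP on geometries from B3LYP-D3(BJ)/def2-SVP in the gas phase wherever nothing else is named, with each barrier counted from the complex of the two partners. The split into distortion and interaction comes next. The 17.8 kcal/mol of electronic energy to distort partner A, the 8.6 kcal/mol of electronic energy to distort partner B and the electronic interaction energy of -13.7 kcal/mol between them add up to the barrier of 12.7 kcal/mol in electronic energy above the separated molecules at B3LYP-D3(BJ)/def2-SVP in the gas phase. For the whole step the calculation places a -40.2 kcal/mol reaction energy in free energy (harmonic, 1 atm) between the minima at the two ends of the path at ωB97M-V/def2-TZVP//B3LYP-D3(BJ)/def2-SVP in the gas phase. The step carries a 31.6 kcal/mol barrier in free energy (harmonic, 1 atm) above the complex of the two partners at ωB97M-V/def2-TZVP//B3LYP-D3(BJ)/def2-SVP in the gas phase. The blind forecast of 22.0 kcal/mol for the barrier in free energy (harmonic, 1 atm) above the complex of the two partners at ωB97M-V/def2-TZVP//B3LYP-D3(BJ)/def2-SVP in the gas phase came out 9.6 kcal/mol too low.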